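`C[Si](C)(C)C[C:1](/[CH:2]=[N:4]/C)=[N+:5]=[N-:6]`

The bond to make is N4-N6, and no bond breaks outright anywhere in this step: `C[Si](C)(C)C[C:1](/[CH:2]=[N:4]/C)=[N+:5]=[N-:6]>>C[Si](C)(C)C[c:1]1[cH:2][n:4](C)[n:6][n:5]1`. The starting material `C/[N:4]=[CH:2]/[C:1](C[Si](C)(C)C)=[N+:5]=[N-:6]` is a diazo compound and an imine in one molecule. C1 carries the diazo group, with N5 as the central nitrogen, formally positive, and N6 as the terminal nitrogen, formally negative. C1 also carries a trimethylsilylmethyl group, which stays out of the bond changes. Next to C1 stands C2, the imine carbon, which bears one hydrogen and is double-bonded to N4, and N4 bears a methyl group.

The chain runs N6, N5, C1, C2, N4, and its two ends are N6 and N4. Join those ends and a ring closes, so nothing else has to come in. The product `Cn1cc(C[Si](C)(C)C)nn1` is a triazole, a five-membered ring with three nitrogens in a row and two carbons. The methyl group stands on a ring nitrogen, the trimethylsilylmethyl group on a ring carbon, and the other ring carbon keeps its hydrogen.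

The other bonds have to adjust to the new one. In the usual line drawing of the ring, C2-C1 rises to a double bond, and N4-C2 and C1-N5 drop to single bonds. N5-N6 is drawn double on both sides. Every atom on the left stands on the right, so the product is an isomer of the starting material, and the formal charges on N5 and N6 are gone.

How high is the barrier to closing N4-N6?

Each number in a solvent rests on single points at the gas-phase geometries, in electronic energy at B3LYP-D3(BJ)/def2-SVP, and is set against the gas phase; the barrier is counted from the minimum at the reactant end of the path; up to 0.5 kcal/mol counts as about the same. For the closure of the ring, the calculation finds a barrier of 7.9 kcal/mol in the gas phase. Acetonitrile raises the barrier by 0.3 kcal/mol in the conductor-like model and lowers it by 0.2 kcal/mol in SMD: both count as about the same as in the gas phase. Toluene raises the barrier by 0.2 kcal/mol in the conductor-like model and lowers it by 0.4 kcal/mol in SMD: both count as about the same as in the gas phase. Acetonitrile and toluene leave the barrier about where the other does, 0.1 kcal/mol apart, both in the conductor-like model. The charges are IAO charges. The labelled atoms as drawn are C1, the diazo carbon, C2, the imine carbon, N4, the imine nitrogen, and N5 and N6, the central and terminal diazo nitrogens, and the bonds that change at them are N4-N6, C2-C1, N4-C2, C1-N5 and N5-N6. The labelled atoms bear 0.24 e less charge, whatever its sign, at the transition state than at the reactant end of the path. In every 100 steps computed alike whose labelled atoms bear over 0.10 e less charge, signs aside, at the transition state, acetonitrile in the conductor-like model lowers the barrier in 31, raises it in 33 and leaves it about the same in 36: this step belongs to the 36 with about the same barrier; in SMD acetonitrile leaves this step's barrier about the same.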